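`Cl[C:8]#[N+:3][N-:6]c1ccccc1.c1cc(C[C:4]#[CH:5])co1>>Cl[c:8]1[n:3][n:6](-c2ccccc2)[cH:5][c:4]1Cc1ccoc1`

`Cl[C:8]#[N+:3][N-:6]c1ccccc1.CCOC[C:4]#[CH:5]>>CCOC[c:4]1[c:8](Cl)[n:3][n:6](-c2ccccc2)[cH:5]1`

One class holds both reactions shown: taken from left to right as drawn, either one is a 1,3-dipolar cycloaddition of a nitrile imine to an alkyne.

One group is changed between the two drawings: the 3-furyl member has a 3-furyl ring on the methylene carbon of its alkyne, and the ethoxy member has an ethoxy group on that carbon. On the left-hand side of each reaction stand two molecules. One is the same in both members: the nitrile imine, a chain of C8, N3 and N6 with chlorine on C8, a phenyl ring on N6, a triple bond C8-N3, a positive formal charge on N3 and a negative one on N6. The other is the terminal alkyne, with its triple bond C4-C5, hydrogen on C5 and the methylene carbon on C4. On the right-hand side of each reaction stands one molecule, with a ring of five atoms: C8, N3, N6, C5 and C4. Two bonds form in both reactions, C8-C4 and N6-C5, and they close that ring. The triple bonds C8-N3 and C4-C5 are gone, each of these atom pairs now being linked by a ring bond, and the formal charges on N3 and N6 are gone as well. On both sides the changed group sits on the methylene carbon attached to C4: on no atom whose bonds change, and one atom removed from C4.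

Gas phase and electronic energy are common to the four reaction energies; the structures of reactants and products were optimised once, at B3LYP-D3(BJ)/def2-SVP, and both levels use them; both reaction energies are defined alike: the difference between the separate, relaxed molecules of the two sides, with the left-hand side subtracted; lower means further towards the negative; at 1.0 kcal/mol or less apart, two reaction energies are too close to call.

At M06-2X/def2-TZVP, -112.1 kcal/mol is computed as the reaction energy of the 3-furyl member, -113.5 kcal/mol as that of the ethoxy member; the two differ by 1.4 kcal/mol, with the ethoxy member the lower.

The 3-furyl member has a reaction energy of -116.6 kcal/mol at ωB97M-V/def2-TZVP, the ethoxy member one of -117.7 kcal/mol; the difference comes to 1.1 kcal/mol, and the lower value belongs to the ethoxy member.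

The ethoxy member's reaction energy less the 3-furyl member's equals the energy of an exchange on paper, in which the ethoxy member's reaction runs forwards and the 3-furyl member's backwards.

The shifts from M06-2X/def2-TZVP to ωB97M-V/def2-TZVP are -4.5 kcal/mol (the 3-furyl member) and -4.2 kcal/mol (the ethoxy member); the difference reads -1.4 kcal/mol at M06-2X/def2-TZVP and -1.1 kcal/mol at ωB97M-V/def2-TZVP and so changes by 0.3 kcal/mol.

From 136 reactions of this class 114 pairs were formed and counted: 0.3 kcal/mol is the median size of a difference's change, 4.3 kcal/mol that of a reaction energy's shift; in eight pairs out of ten the change is 0.6 kcal/mol or less; ranking is possible at M06-2X/def2-TZVP for 89 pairs: at ωB97M-V/def2-TZVP the ranking comes out the same in 85, opposite in none, too close to call in 4; this pair is part of that count.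

Looking ahead to the next pair of this class, take the difference as it stands at M06-2X/def2-TZVP and use that value at ωB97M-V/def2-TZVP: eight pairs out of ten stay within 0.6 kcal/mol; the lower member stays the lower in 85 of 89 pairs that can be ranked; single reaction energies are shifted at least twice as much, 4.3 kcal/mol against 0.3 kcal/mol in the median; agreement between the two settings is counted; the accuracy of either level is a separate matter.

This pair: a change of 0.3 kcal/mol in the difference, within the 0.6 kcal/mol that covers eight pairs in ten; the ranking is the same both times: the ethoxy member lies lower at M06-2X/def2-TZVP and at ωB97M-V/def2-TZVP.

How often such an estimate holds was counted on some computed cases of the class; for further cases it may hold less often.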